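The forecaster could see the structures and the list of changing bonds. It could see no number from the calculation. The reaction as drawn is `c1c(OC)c(cc(c1)/C=C/[c:3]1cc(c(/C=C/c2ccc(cc2)[N+](=O)[O-])[c:5]([O:6][C:2](C)(C)[CH:10]=[CH2:7])[cH:8]1)OC)OC>>C(/c1cc(c(OC)cc1)OC)=C\[C:3]1=CC(OC)=C(/C=C/c2ccc([N+]([O-])=O)cc2)[C:5]([C@H:8]1[CH2:7][CH:10]=[C:2](C)C)=[O:6]`. In kind, the step is the Claisen rearrangement of an allyl aryl ether.

What do the drawings say? In the reactant, O6 links the ring carbon C5 to C2, a tertiary carbon with two methyl groups and a vinyl group made of C10 and C7. C8 is the ring carbon next to C5 that bears a hydrogen. Between the two drawings, C7-C8 forms and C2-O6 breaks. C7-C10 falls to a single bond, while C10-C2 and O6-C5 each rise to a double bond.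

What should the step cost? The forecaster reasoned that the main cost would be the loss of the aromatic ring. It argued that the tertiary carbon C2 would weaken the carbon-oxygen bond. The forecaster expected positive charge to build at C2 and the methyl groups to stabilise the allyl fragment. The nitrostyryl group should stabilise the phenoxide-like character developing at O6. These effects should bring the barrier below that of a simple allyl aryl ether.

What should the transition state look like? The forecaster pictured a loose and dissociative structure. It expected the tertiary C2-O6 bond to be strongly stretched, more so than in the unsubstituted case. The forecaster expected C7-C8 to be long, since the aryloxy and allyl fragments should be only weakly bound there.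

How large is the barrier? The coordinates and energies stem from the neural network potential OrbMol v2. The zero is the reactant-side minimum, in gas-phase electronic energy. The climb comes out as a barrier of 29.9 kcal/mol. The blind guess of 29.0 kcal/mol for the barrier lay 0.9 kcal/mol too low. The path started from a single starting conformer.

What separates the two sides of the step? The computation returns a reaction energy that comes to 1.1 kcal/mol from one end of the path to the other.

GFN2-xTB gave the Wiberg bond orders. How far have the bonds changed at the saddle point? In the ring, the saddle point shows a bond order of 1.20 for C5-C8 at the saddle point and a bond order of 1.25 for C8-C3. Next to these comes a bond order of 1.43 for O6-C5. The allyl unit shows a bond order of 1.51 for C7-C10 and a bond order of 1.38 for C10-C2. The bond that forms and the bond that breaks show a bond order of 0.32 for C7-C8 and a bond order of 0.27 for C2-O6.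

How long are those two bonds? The product contains C7-C8 measuring 1.56 Å at the path's end. The computed saddle point has C7-C8 at 2.20 Å at the saddle point. The forecast of 2.50 Å for C7-C8 came out 0.30 Å too long.

The ether linkage remains. The reactant contains C2-O6 measuring 1.46 Å at the path's start. The saddle point has C2-O6 of length 2.12 Å in the transition state. The forecast of 2.35 Å for C2-O6 turned out 0.23 Å too long. The potential mimics ωB97M-V with def2-TZVPD. A fit to DFT on like steps lowered the energy of the saddle point by three tenths of a kcal/mol.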